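Bonds to make and break come straight from the labels of the reaction: `COC(=O)[C:5](/[CH:7]=[N:9]/c1cccc([N+](=O)[O-])c1)=[N+:1]=[N-:8]>>COC(=O)[c:5]1[cH:7][n:9](-c2cccc([N+](=O)[O-])c2)[n:8][n:1]1`. As drawn, from left to right, this step is a ring closure of an alpha-diazoimine to a 1,2,3-triazole.

The one new connection is N9-N8: the imine nitrogen N9 meets the end nitrogen of the diazo group, N8, and N9-N8 forms. No pair of bonded atoms comes apart in this step. The remaining changes lie along the chain that already links those two atoms.

Now the left side atom by atom. C5 is the diazo carbon. It carries the methyl ester group, is double-bonded to N1, and is singly bonded to C7. N1 is the central diazo nitrogen, with the formal plus charge, and N8 is the end nitrogen, with the formal minus charge. N1-N8 is drawn double. C7 carries one hydrogen and is double-bonded to N9. N9 carries the aryl group, a phenyl ring with a nitro group meta to the ring carbon attached to N9. The open chain therefore runs N8, N1, C5, C7, N9, and its two ends are the atoms that meet.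

On the right side, what is new is a five-membered ring of C5, C7, N9, N8 and N1, and the formal charges of the diazo group are gone. Written with alternating bonds, C7-C5 rises to a double bond, and N9-C7 and C5-N1 each drop to a single bond. N9 now bears C7, N8 and the aryl group. The ester group on C5 and the hydrogen on C7 stay where they were.

Gas phase, electronic energies, barriers from the reactant at its lowest located minimum; the geometries come from B3LYP-D3(BJ)/def2-SVP. This step's barrier reads 7.9 kcal/mol at B3LYP-D3(BJ)/def2-SVP and 10.5 kcal/mol at ωB97M-V/def2-TZVP, a move by +2.6 kcal/mol. For that change the class's median is +1.9 kcal/mol over 64 steps computed alike; eight of ten lie between +0.4 kcal/mol and +2.6 kcal/mol; this step lies at the upper edge of that span. Add the class's median to a barrier at B3LYP-D3(BJ)/def2-SVP: in eight of ten or more of these steps the sum lay within 1.5 kcal/mol of the barrier at ωB97M-V/def2-TZVP; on a next step of the class allow for as much. This step's own sum, 9.8 kcal/mol, misses its barrier at ωB97M-V/def2-TZVP by 0.7 kcal/mol: within the allowance.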